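Student: Which bonds have to be made and broken in `COC[N:1]=[N+:4]=[N-:7].C[C:3]#[C:2]c1ncco1>>COC[n:1]1[n:4][n:7][c:2](-c2ncco2)[c:3]1C`, and how does its barrier stand among steps of its kind?

Tutor: Two bonds have to be made, N1-C3 and N7-C2, while N1-N4, N4-N7 and C3-C2 are the bonds that give up order, each pair of atoms staying joined. As drawn, from left to right, this step is a 1,3-dipolar cycloaddition of an azide to an alkyne. The azide is methoxymethyl azide: N1 carries a methylene group, and that methylene carries a methoxy group. N1 is double-bonded to N4, which bears the formal positive charge, and N4 is double-bonded to N7, which bears the formal negative charge. The alkyne has its triple bond between C3 and C2. C3 carries a methyl group. C2 carries an oxazole, a five-membered ring of three carbons, one nitrogen and one oxygen, attached through the carbon that lies between its nitrogen and its oxygen. The new ring in the product is a triazole of five atoms, N1, N4, N7, C2 and C3, with the formal charges gone. N1 now bonds to the methyl-bearing C3, and N7 to the oxazole-bearing C2.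

On geometries from B3LYP-D3(BJ)/def2-SVP throughout: electronic energies in the gas phase, with barriers from the complex of the two partners. The barrier of this step: 26.3 kcal/mol at M06-2X/def2-TZVP; 24.5 kcal/mol at ωB97M-V/def2-TZVP; the move, -1.8 kcal/mol. The median move among 93 steps of its class computed alike is -2.4 kcal/mol; eight of ten are found in the span from -2.8 kcal/mol to -1.9 kcal/mol: this step lies over the upper end of that span. For a next step computed alike expect the barrier at ωB97M-V/def2-TZVP within 0.5 kcal/mol of its barrier at M06-2X/def2-TZVP plus the class's median: no fewer than eight of ten counted steps lay within the allowance. This step's own barriers, 26.3 kcal/mol at M06-2X/def2-TZVP and 24.5 kcal/mol at ωB97M-V/def2-TZVP, differ by 1.8 kcal/mol; once the median is added the distance is 0.6 kcal/mol (the sum: 23.9 kcal/mol): outside the allowance. The 93 steps counted include this step.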